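Start with the structures. `[CH2:6]=[NH+:8][CH2-:2]` is a chain of three heavy atoms with nitrogen in the middle. C6 is a methylene end joined to N8 by a double bond, and C2 is a second methylene end joined to N8 by a single bond. N8 bears one hydrogen and a formal positive charge, C2 a formal negative charge, and no carbon group sits on any of the three atoms. The partner, `C/[CH:3]=[CH:7]/C1CCCC1`, is an alkene with one group at each end. C3 carries a methyl group, C7 carries a cyclopentyl ring, and the two groups stand trans across the double bond as drawn.

The reaction as drawn is `[CH2:6]=[NH+:8][CH2-:2].C/[CH:3]=[CH:7]/C1CCCC1>>C[C@@H:3]1[CH2:6][NH:8][CH2:2][C@H:7]1C1CCCC1`. Two bonds form, C6-C3 and C2-C7, and a ring of five atoms closes through C3, C6, N8, C2 and C7. C6-N8 drops to a single bond, and C3-C7 drops to a single bond. In the product the methyl group stands on C3 and the cyclopentyl ring on the neighbouring C7, the nitrogen keeps its hydrogen, and both formal charges are gone.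

The same two molecules can meet in two ways, and the list of new bonds does not tell these ways apart. The paths go by the names endo and exo, and the group that names them is the methyl group on the alkene. The endo path leads to `C[C@@H:3]1[CH2:6][NH:8][CH2:2][C@H:7]1C1CCCC1`, the exo path to `C[C@H:3]1[CH2:6][NH:8][CH2:2][C@@H:7]1C1CCCC1`. These two drawings differ in their stereo marks at C3 and C7, but they are mirror images and the hand drawn is arbitrary: each path gives both enantiomers.

That leaves several questions open. Do the two new bonds come equally far on each path, or does one run ahead of the other? Where between the starting molecules and the product does each transition state stand? How high is each barrier, and does one path have a clear edge? Do the two products differ in energy?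

Take the new bonds, where the measure needs defining: the charges are IAO charges and the bond orders are of Wiberg's kind, in the IAO basis, at B3LYP-D3(BJ)/def2-SVP. Follow the endo path up to its saddle point, where the reacting atoms form a ring of five atoms. At the endo transition state, C6-C3 and C2-C7 are about equally far along. Now the exo path, with its ring of the same five atoms. At the exo transition state, C2-C7 and C6-C3 are about equally far along. How far along the whole way do these two structures stand? The transition state is early in both paths.

Now the heights of the two saddle points. Unless the sentence names something else, read every energy as electronic energy at ωB97M-V/def2-TZVP on geometries from B3LYP-D3(BJ)/def2-SVP in the gas phase and every barrier as measured from the separated molecules. In the calculation, the barrier in electronic energy above the separated molecules at ωB97M-V/def2-TZVP//B3LYP-D3(BJ)/def2-SVP in the gas phase on the endo path, 2.8 kcal/mol, and that on the exo path, 2.5 kcal/mol, are about the same. Set side by side, the barrier in electronic energy above the separated molecules at ωB97M-V/def2-TZVP//B3LYP-D3(BJ)/def2-SVP in the gas phase of the exo path and that of the endo path lie 0.3 kcal/mol apart, which counts as about the same. For the verdict on the two paths, the exo path and the endo path lie too close to name a winner.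

What about the far end of each path, the two ring products drawn above? The reaction energy in electronic energy between the separate, relaxed molecules of the two sides at ωB97M-V/def2-TZVP//B3LYP-D3(BJ)/def2-SVP in the gas phase on the endo path, -71.9 kcal/mol, and that on the exo path, -71.9 kcal/mol, are about the same.

Does anything set the two transition states apart in their electronic make-up? The atoms to inspect are the four carbons that take part in the new bonds, C6, C2, C3 and C7, along with the progress of C6-C3 and C2-C7. The two paths are about the same in the mean share of their change in bond order that the two forming bonds have made, the charge on C6, the charge on C2, the charge on C3, the charge on C7 and the synchronicity, all at the transition state.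

A second reading of the two barriers comes from the geometry calculations themselves: the barrier in electronic energy above the separated molecules at B3LYP-D3(BJ)/def2-SVP in the gas phase on the endo path, 0.5 kcal/mol, and that on the exo path, 0.2 kcal/mol, are about the same.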